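In `[CH3:2][S:4][S@:7](C)=[O:1]` S7 carries a methyl group and the oxygen O1, and S4 links it to a second methyl group, whose carbon C2 holds the hydrogen H2. The step as drawn runs `C[S@@:7]([S:4][CH3:2])=[O:1]>>[CH2:2]=[S:4].C[S:7][OH:1]`. H2-O1 forms, and H2-C2 and S4-S7 break. C2-S4 rises to a double bond, and S7-O1 drops to a single bond. At the transition state O1, S7, S4, C2 and H2 form a ring of five atoms. As drawn, from left to right, this step is a syn elimination of a thiosulfinate over five centres, giving a thiocarbonyl compound and a sulfenic acid.

The forecaster reasoned that the S4-S7 bond would be long and soft and would cost little to stretch. O1 was thought to be quite basic. The forecaster reasoned that the sulfur on C2 should polarize H2-C2 and should stabilize negative character developing at C2. It reasoned that the long S4-S7 bond should keep H2 within easy reach of O1. The forecaster judged that the new carbon-sulfur pi bond would be weak, and that it would add little to the transition state. It concluded that the step should still need clear activation. For the overall balance, the forecaster reasoned that a strong H2-C2 bond and a weak S4-S7 bond would be traded for a rather weak H2-O1 bond and a weak carbon-sulfur pi bond. It concluded that the two fragments should lie above the reactant.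

Energies are given in electronic energy at ωB97M-V/def2-TZVP//B3LYP-D3(BJ)/def2-SVP in the gas phase, unless something else is named, and a barrier is counted from the reactant at its lowest located minimum. The calculation gives a barrier in electronic energy above the reactant at its lowest located minimum at ωB97M-V/def2-TZVP//B3LYP-D3(BJ)/def2-SVP in the gas phase that comes to 28.3 kcal/mol. The blind forecast of 32.0 kcal/mol for the barrier in electronic energy above the reactant at its lowest located minimum at ωB97M-V/def2-TZVP//B3LYP-D3(BJ)/def2-SVP in the gas phase was 3.7 kcal/mol too high.

Zero-point energy comes first among the corrections, with a barrier in electronic energy with zero-point energy above the reactant at its lowest located minimum at ωB97M-V/def2-TZVP//B3LYP-D3(BJ)/def2-SVP in the gas phase that comes to 24.9 kcal/mol. Enthalpy is the next kind of energy, with a barrier in enthalpy above the reactant at its lowest located minimum at ωB97M-V/def2-TZVP//B3LYP-D3(BJ)/def2-SVP in the gas phase that comes to 24.5 kcal/mol. Free energy in the harmonic treatment then brings a barrier in free energy (harmonic, 1 atm) above the reactant at its lowest located minimum at ωB97M-V/def2-TZVP//B3LYP-D3(BJ)/def2-SVP in the gas phase that comes to 25.3 kcal/mol. The treatment of low modes after Grimme gives each vibration an entropy between that of a harmonic oscillator and that of a free rotor, nearer the rotor the softer the vibration, while zero-point energy and enthalpy stay harmonic. With that treatment the saddle point stands at a barrier in free energy (low modes after Grimme, 1 atm) above the reactant at its lowest located minimum at ωB97M-V/def2-TZVP//B3LYP-D3(BJ)/def2-SVP in the gas phase that comes to 25.2 kcal/mol. The other standard state brings a barrier in free energy (harmonic, 1 M) above the reactant at its lowest located minimum at ωB97M-V/def2-TZVP//B3LYP-D3(BJ)/def2-SVP in the gas phase that comes to 25.3 kcal/mol. For low modes after Grimme, that standard state brings a barrier in free energy (low modes after Grimme, 1 M) above the reactant at its lowest located minimum at ωB97M-V/def2-TZVP//B3LYP-D3(BJ)/def2-SVP in the gas phase that comes to 25.2 kcal/mol.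

The count can also start from the minimum at the reactant end of the path, which yields a barrier in electronic energy above the minimum at the reactant end of the path at ωB97M-V/def2-TZVP//B3LYP-D3(BJ)/def2-SVP in the gas phase that comes to 28.3 kcal/mol.

Now to where the step leads. The path spans a 22.7 kcal/mol reaction energy in electronic energy between the minima at the two ends of the path at ωB97M-V/def2-TZVP//B3LYP-D3(BJ)/def2-SVP in the gas phase. The geometry level gives a 12.4 kcal/mol reaction energy in electronic energy between the minima at the two ends of the path at B3LYP-D3(BJ)/def2-SVP in the gas phase. The products show a 26.2 kcal/mol reaction energy in electronic energy between the separate, relaxed molecules of the two sides at ωB97M-V/def2-TZVP//B3LYP-D3(BJ)/def2-SVP in the gas phase. The blind forecast of 17.0 kcal/mol for the reaction energy in electronic energy between the separate, relaxed molecules of the two sides at ωB97M-V/def2-TZVP//B3LYP-D3(BJ)/def2-SVP in the gas phase was 9.2 kcal/mol too low.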